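Question: follow the addition of `[CH:5]#[N+:9][NH-:6]` to the alkyne `CC[C:4]#[C:7]C(=O)OC` along its computed path and say where the transition state lies, what its barrier is, and in how many stages the bonds change.

The reacting atoms form a ring of five: C5, N9 and N6 come from `[CH:5]#[N+:9][NH-:6]`, and C4 and C7 come from `CC[C:4]#[C:7]C(=O)OC`. In the three-atom partner C5 carries a hydrogen and is drawn with a triple bond to N9, N9 bears the formal positive charge, and N6, with its own hydrogen, bears the formal negative charge. In the alkyne C4 carries the ethyl group and C7 carries the methyl ester group. The product `CC[c:4]1[cH:5][n:9][nH:6][c:7]1C(=O)OC` is a five-membered ring holding all of these atoms, with the ethyl group still on C4 and the ester group still on C7.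

Two bonds form. C5-C4 is a new bond between the carbon end of the three-atom partner and the ethyl-bearing alkyne carbon. N6-C7 is a new bond between the nitrogen end and the ester-bearing alkyne carbon. Each partner is drawn with one triple bond, and the product is drawn with none.

What remains open? Where do the atoms of the two new bonds stand at the reactant end of the path, and what is the energy there? Where on the path does the transition state lie? How high is it? Do the bonds change in one stage or in several? And where do lengths and energy stand at the product end?

Two conventions come before any number. On the bonds, the bond orders are of Wiberg's kind, in the IAO basis. On the energies, what follows is electronic energy at B3LYP-D3(BJ)/def2-SVP in the gas phase wherever nothing else is named, with each barrier counted from the complex of the two partners.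

Begin at the reactant end and look at the two gaps that the ring has to close, from C5 to C4 and from N6 to C7: at 3% of the stretch of the path in which the bonds change the electronic energy at B3LYP-D3(BJ)/def2-SVP in the gas phase is 11.3 kcal/mol above the complex of the two partners, with C5-C4 at 2.55 Å (bond order 0.10), N6-C7 at 2.65 Å (0.06).

The next thing to locate is the top of the energy profile. In the calculation the transition state lies at 22% of the stretch of the path in which the bonds change, and judged by how far the bond changes have come, the transition state is early. Its height comes out as a 14.2 kcal/mol barrier in electronic energy above the complex of the two partners at B3LYP-D3(BJ)/def2-SVP in the gas phase. A single-point energy on the same geometry yields a 14.3 kcal/mol barrier in electronic energy above the complex of the two partners at ωB97M-V/def2-TZVP//B3LYP-D3(BJ)/def2-SVP in the gas phase.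

Now the course of the two new bonds, each followed by its own mark. For the carbon-carbon bond, C5-C4 reaches half of its change at 45% of the stretch of the path in which the bonds change. For the nitrogen-carbon bond, N6-C7 reaches half of its change at 58% of that stretch. As for the number of stages, along the path the bonds change in one stage.

Last, go to the product end and look again at the same two contacts, now edges of the closed ring: at 99% of the stretch of the path in which the bonds change the electronic energy at B3LYP-D3(BJ)/def2-SVP in the gas phase is 73.0 kcal/mol below the complex of the two partners, with C5-C4 at 1.45 Å (bond order 1.25), N6-C7 at 1.42 Å (1.16).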